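In `CC(C)[N-:4]/[N+:6](C)=[N:3]/C`, the terminal nitrogen N4 carries an isopropyl group and the formal negative charge, the central nitrogen N6 carries a methyl group and the formal positive charge, and the other terminal nitrogen N3, double-bonded to N6, carries a methyl group as well. In `FC(F)(F)[C:2]#[CH:5]`, the alkyne carbon C2 bears the trifluoromethyl group and the alkyne carbon C5 bears a hydrogen. The two molecules combine as `CC(C)[N-:4]/[N+:6](C)=[N:3]/C.FC(F)(F)[C:2]#[CH:5]>>CC(C)[N:4]1[N:6](C)[N:3](C)[C:2](C(F)(F)F)=[CH:5]1`. The step drawn here, read from left to right, is a 1,3-dipolar cycloaddition of an azimine to an alkyne. The bonds N3-C2 and N4-C5 form, and the drawn product is a five-membered ring running N4, N6, N3, C2, C5 and back to N4. In the product, N4 with its isopropyl group is bonded to C5, and N3 with its methyl group is bonded to C2. N3-N6 drops to a single bond, and C2-C5, a triple bond in the alkyne, is drawn as a double bond in the product. The product as drawn carries no formal charges. At the saddle point, the reacting atoms form a ring of five atoms.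

The saddle point and the minima on both sides were optimised at B3LYP-D3(BJ)/def2-SVP in the gas phase. Energies at M06-2X/6-31G(d) and at ωB97M-V/def2-TZVP are single points on those optimised structures. How high is the barrier at each level, and by how much does it differ from one level to another? What reaction energy does each level give? Unless something else is named, an energy here is an electronic energy at B3LYP-D3(BJ)/def2-SVP in the gas phase, and a barrier is counted from the separated molecules. The differences come first. Going from B3LYP-D3(BJ)/def2-SVP to M06-2X/6-31G(d)//B3LYP-D3(BJ)/def2-SVP, in electronic energy in the gas phase, raises the barrier, counted from the separated molecules, by 1.6 kcal/mol. For the second single-point level, going from B3LYP-D3(BJ)/def2-SVP to ωB97M-V/def2-TZVP//B3LYP-D3(BJ)/def2-SVP, in electronic energy in the gas phase, raises the barrier, counted from the separated molecules, by 5.1 kcal/mol. How high, then, is the saddle point itself? On the geometries optimised at B3LYP-D3(BJ)/def2-SVP, the saddle point's and those of the minima on both sides, the barrier in electronic energy above the separated molecules in the gas phase comes to 15.8 kcal/mol at B3LYP-D3(BJ)/def2-SVP, 17.4 kcal/mol at M06-2X/6-31G(d) and 20.9 kcal/mol at ωB97M-V/def2-TZVP.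

What remains is the energy of the whole step, from the two reactants to the ring product. The calculation assigns the step a -63.9 kcal/mol reaction energy in electronic energy between the separate, relaxed molecules of the two sides at B3LYP-D3(BJ)/def2-SVP in the gas phase. Next comes a -67.3 kcal/mol reaction energy in electronic energy between the separate, relaxed molecules of the two sides at M06-2X/6-31G(d)//B3LYP-D3(BJ)/def2-SVP in the gas phase. Then comes a -62.5 kcal/mol reaction energy in electronic energy between the separate, relaxed molecules of the two sides at ωB97M-V/def2-TZVP//B3LYP-D3(BJ)/def2-SVP in the gas phase.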